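`O=C[C:9]#[N+:5][S-:2].C=CC(=O)[CH:8]=[CH2:4]`

Notes on this step, for later. Bonds to make: C9-C8 and S2-C4. Nothing is drawn as breaking outright. C8-C4 drops to a single bond. C9-N5 is drawn triple on the left and double on the right. The reaction as drawn: `O=C[C:9]#[N+:5][S-:2].C=CC(=O)[CH:8]=[CH2:4]>>C=CC(=O)[C@@H:8]1[C:9](C=O)=[N:5][S:2][CH2:4]1`.

As drawn, from left to right, this step is a 1,3-dipolar cycloaddition of a nitrile sulfide to an alkene.

One partner is a short chain: an aldehyde carbon, then C9, N5 and S2. The formyl group stands on C9, N5 carries the positive formal charge and S2 the negative one. The other partner is a ketone with a vinyl group on each side of the carbonyl. Only one of those vinyl groups reacts: C8 is its carbon bonded to the carbonyl, and C4 is its methylene end. The second vinyl group comes through unchanged as drawn, and so does the formyl group.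

On the right, C8 is bonded to C9 and C4 to S2, and the formal charges are gone. Going round the ring as drawn: C8, C9, N5, S2, C4, back to C8. The double bond in that ring is C9-N5. The product holds a five-membered ring, with the formyl group and the ketone side chain as its substituents. Open for now: the place of the transition state on the path and its height.

Conventions before any numbers: energies are given in electronic energy at B3LYP-D3(BJ)/def2-SVP in the gas phase, unless something else is named, and a barrier is counted from the complex of the two partners. And by bond order is meant the Wiberg bond order in the IAO basis, by charge the IAO charge.

The path has a single stage. The atoms to watch are the two pairs that end up bonded, C9 with C8 and S2 with C4. At 2% of the stretch of the path in which the bonds change the electronic energy at B3LYP-D3(BJ)/def2-SVP in the gas phase is 2.3 kcal/mol above the complex of the two partners, with C9-C8 at 2.71 Å (bond order 0.05), S2-C4 at 3.00 Å (0.08).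

Where does the transition state lie? The transition state comes at 32% of the stretch of the path in which the bonds change. Judged by how far the bond changes have come, the transition state is early.

How high is the climb to it? The calculation gives a 5.2 kcal/mol barrier in electronic energy above the complex of the two partners at B3LYP-D3(BJ)/def2-SVP in the gas phase. Beside it stands a 6.9 kcal/mol barrier in electronic energy above the complex of the two partners at ωB97M-V/def2-TZVP//B3LYP-D3(BJ)/def2-SVP in the gas phase.

Now look again at C9-C8 and S2-C4, downstream of the transition state. At 98% of the stretch of the path in which the bonds change the electronic energy at B3LYP-D3(BJ)/def2-SVP in the gas phase is 33.6 kcal/mol below the complex of the two partners, with C9-C8 at 1.56 Å (bond order 0.93), S2-C4 at 2.13 Å (0.88). At 98% of that stretch the path is not yet at its end: the energy there lies 9.5 kcal/mol above the minimum at the product end of the path. Over the whole path there is a reaction energy in electronic energy between the minima at the two ends of the path at B3LYP-D3(BJ)/def2-SVP in the gas phase that comes to -43.1 kcal/mol. For steps of this kind the more reliable ωB97M-V/def2-TZVP puts the reaction energy about 10 kcal/mol lower than B3LYP-D3(BJ)/def2-SVP does, which would make it about -53 kcal/mol for this step.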